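How far along its path does the saddle point of this step lie, and where does that place the step among others of its class? At the reactant end of the path, before any bond has started to change, stands the left side of this reaction: `CC(C)(C)[C@@H:4]1[CH:3]=[CH:7][CH2:8][S@@:5](=O)[O:9]1>>CC(C)(C)/[CH:4]=[CH:3]\[CH:7]=[CH2:8].O=[S:5]=[O:9]`. As drawn, from left to right, this step is a retro-hetero-Diels-Alder loss of sulfur dioxide from a sultine to a diene.

The sultine `CC(C)(C)[C@@H:4]1[CH:3]=[CH:7][CH2:8][S@@:5](=O)[O:9]1` is a single six-membered ring. Walking round it gives C4, C3, C7, C8, S5 and O9, with O9 joined back to C4. Four of these ring atoms are carbons, and the other two are a sulfur and an oxygen. C3 and C7 share the double bond of the ring, and each carries one hydrogen. C8 is a methylene group between C7 and S5. C4 carries one hydrogen and the tert-butyl group, and it is bonded to C3 of the double bond on one side and to the ring oxygen O9 on the other. The tert-butyl group is the only substituent other than hydrogen on the four ring carbons, and it sits on an atom of a breaking bond. S5 carries a second oxygen outside the ring, drawn doubly bonded to it. As drawn, C4 and S5 are both stereocentres.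

Two bonds break: C8-S5 and C4-O9. Both are ring bonds, and they lie on opposite sides of the S5-O9 link. S5 and O9 leave as one unit with the outer oxygen, as sulfur dioxide `O=[S:5]=[O:9]`. The four carbons stay linked as the chain C4, C3, C7, C8 and become the diene `CC(C)(C)/[CH:4]=[CH:3]\[CH:7]=[CH2:8]`, with the tert-butyl group on C4 and a methylene end at C8. C3-C4 rises to a double bond. C7-C8 rises to a double bond. C3-C7 drops to a single bond. O9-S5 rises to a double bond, so S5 ends with two double bonds to oxygen. In the calculation the transition state is endo, and at it the reacting atoms form a ring of six atoms.

Counted from the minimum at the reactant end of the path, the energies are electronic, at B3LYP-D3(BJ)/def2-SVP in the gas phase; how far a bond has come is measured by the share made of its change in Wiberg bond order from end to end of the path. The step has a barrier of 28.4 kcal/mol and a reaction energy of +16.2 kcal/mol. The saddle point has C8-S5 at 2.35 Å (bond order 0.36) and C4-O9 at 2.06 Å (bond order 0.32). 63%: so far, on the mean, the two breaking bonds have come at the saddle point; over 276 steps of the class, computed alike, the median is 55%, and the middle eight tenths run from 53% to 57%: this step lies over the upper end of that span. Of these steps the half with a reaction energy of +7.3 kcal/mol or under has its saddle points at a median of 54%, the other half at 56%: in this class the bonds have come less far at the saddle points of the less uphill steps; this step is of the more uphill half. Its class beside two others computed alike, in the order of their median reaction energies; each gives that median and the median of how far the bonds have come at the saddle points: 395 steps of the kind a 1,3-dipolar cycloaddition of a nitrile sulfide to an alkyne: -75.2 kcal/mol, 18%; 205 steps of the kind a concerted [3,3] rearrangement of an O-allylic thiono compound to the S-allylic thiolo compound: -11.7 kcal/mol, 42%; this step's own class, 276 steps: +7.3 kcal/mol, 55%. Within 2 points of the median of this step's class: there lie eight of ten or more of its steps, and so much a next step of the class has to allow for; less far the less uphill that next step is.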